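`O=[C:9]=[CH:7]/[CH:3]=[CH:1]\[CH:6]=[CH:8]\c1ccoc1`

Which bonds among C9, C7, C3, C1, C6 and C8 have to be made and broken in `O=[C:9]=[CH:7]/[CH:3]=[CH:1]\[CH:6]=[CH:8]\c1ccoc1>>O=[C:9]1[CH:7]=[CH:3][CH:1]=[CH:6][C@H:8]1c1ccoc1`?

As drawn, from left to right, this step is a six-electron ring closure of a dienylketene to a cyclohexa-2,4-dienone.

One bond has to be made, C9-C8, and no atom leaves the molecule. On the left stands an open chain. At one end is a ketene unit, with C9 as the carbon that bears the oxygen. At the other end is C8, which bears a furyl group joined through the ring carbon with one atom between it and the furan oxygen. The double bond C3-C1 is drawn cis, with C7 and C6 on the same side of it. On the right stands a cyclic ketone with a six-membered carbon ring. C9-C8 closes that ring. Three double bonds of the left side are gone: C9-C7 drops to a single bond, C3-C1 drops to a single bond, and C6-C8 drops to a single bond. In their place, C7-C3 rises to a double bond and C1-C6 rises to a double bond. C8, doubly bonded on the left, is a saturated stereocentre on the right, bearing one hydrogen and the furyl group. C9, the ketene carbon on the left, is the ketone carbon on the right.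

The class is one in which one molecule becomes another; a reaction energy here is the product side's energy less the reactant side's, taken between the reactant and the product, each at its lowest located minimum; the geometries, the harmonic frequencies and the energies all come from one level, B3LYP-D3(BJ)/def2-SVP in the gas phase. This step's reaction energy is -17.2 kcal/mol in electronic energy and -15.2 kcal/mol with zero-point energy: a correction of +2.0 kcal/mol. Zero-point energy is what vibrations hold even at absolute zero; as many molecules leave as entered, and what changes is how stiff the vibrations are. Across all classes, over 14,077 computed steps in which one molecule becomes another (none larger than 26 non-hydrogen atoms), the median of the corrections is 0.0 kcal/mol and four in five fall between -0.9 kcal/mol and +1.8 kcal/mol; for a step whose class is not counted, that gives: the electronic reaction energy as it stands, margin 1.8 kcal/mol. The 127 steps counted for this class have their median correction at +1.8 kcal/mol, and four in five of the corrections lie between +1.6 kcal/mol and +2.3 kcal/mol; this step lies inside that range. The finer rule puts the reaction energy with zero-point energy of a further step of the class at its electronic reaction energy plus 1.8 kcal/mol, margin 0.5 kcal/mol (how far that range reaches from its median); both margins are on the correction between the two kinds of energy, neither on the level's own error. This step by the coarser rule: -17.2 kcal/mol unchanged, against -15.2 kcal/mol from the calculation, a gap of 2.0 kcal/mol, outside that rule's margin of 1.8 kcal/mol. With the class known, -17.2 kcal/mol plus 1.8 kcal/mol comes to -15.4 kcal/mol, which leaves 0.2 kcal/mol to the computed -15.2 kcal/mol, inside the class's margin of 0.5 kcal/mol; here the class's rule comes nearer.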